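Question: for the shift of the amino group in `Cc1c[o:6][c:5]([NH2:2])[cH:4]1` from C5 to C4, giving `CC1=C[O+]=[C-][C@H]1N`, what would one forecast for the barrier, for the two changing bond lengths and for the position of the transition state, and what does the calculation give?

On seeing the structures, the forecaster thought of a shift of the amino group from one ring carbon to its neighbour. The labelled reaction is `Cc1c[o:6][c:5]([NH2:2])[cH:4]1>>CC1=C[O+:6]=[C-:5][C@H:4]1[NH2:2]`. As drawn, the nitrogen N2 starts on C5, the carbon next to the ring oxygen O6, and ends on C4. In the product C4 carries four single bonds, O6 has a formal positive charge and C5 a formal negative one. C5-N2 breaks and N2-C4 forms, and the three reacting atoms N2, C4 and C5 make up a ring of three.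

The forecaster pictured a bridged arrangement, in which the nitrogen would sit over the edge of the ring and would be partly bonded to both carbons. It reasoned that the reactant should be a comfortable minimum, with a cyclic conjugated furan ring and an amino group conjugated into it. The forecaster judged that the product would have given up that cyclic conjugation and would carry separated charges. It therefore expected the step to cost a great deal of energy. The forecaster argued that the lone pair of the nitrogen and the ring oxygen might help somewhat, but that neither would make up for what the ring gives up. From the poor product the forecaster inferred that the transition state should lie toward the product side. On the geometry the forecaster expected the new bond to the nitrogen to be close to a single bond already, and it expected the old bond to be clearly stretched.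

Now the calculation, beginning with the geometry. The saddle point shows lengths of 1.75 Å for N2-C4 and 1.53 Å for C5-N2 at the transition state. For reference, the calculation gives C5-N2 measuring 1.38 Å at the reactant end of the path and N2-C4 measuring 1.46 Å at the product end of the path. The saddle point has a single imaginary frequency of 658i cm-1, and in that motion N2-C4 makes up 94% of the stretching of the two forming and breaking bonds in the imaginary mode.

How far have the two bonds changed at that point? A convention is needed here: the bond orders are of Wiberg's kind, in the IAO basis and the charges are IAO charges, at B3LYP-D3(BJ)/def2-SVP. The calculation gives a bond order of 0.57 for N2-C4 at the transition state and a bond order of 0.88 for C5-N2. In terms of progress, N2-C4 has made 52% of its change in bond order, while C5-N2 has made 24% of its change in bond order. As for the mean, on average the two forming and breaking bonds stand at 38% of their change in bond order. On the course of the whole path, the path runs in two stages through a single transition state, with no minimum between them, and along the path C5-N2 lags behind N2-C4.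

The charges tell how the three atoms respond. The calculation finds C5 with a charge of 0.29 e at the reactant end of the path and C5 with a charge of -0.15 e at the transition state. For the carbon that receives the nitrogen it finds C4 with a charge of -0.30 e at the reactant end of the path and C4 with a charge of 0.01 e at the transition state.

The energies come next, and their convention is this: barriers are counted from the minimum at the reactant end of the path; unless something else is named they are given in electronic energy, in the gas phase, at M06-2X/def2-TZVP//B3LYP-D3(BJ)/def2-SVP. The calculation gives a barrier of 86.3 kcal/mol in electronic energy above the minimum at the reactant end of the path at M06-2X/def2-TZVP//B3LYP-D3(BJ)/def2-SVP in the gas phase. For the step as a whole it gives a reaction energy of 65.7 kcal/mol in electronic energy between the minima at the two ends of the path at M06-2X/def2-TZVP//B3LYP-D3(BJ)/def2-SVP in the gas phase.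

The verdicts can now be taken guess by guess. On the height of the climb, the blind forecast of 65.0 kcal/mol for the barrier in electronic energy above the minimum at the reactant end of the path at M06-2X/def2-TZVP//B3LYP-D3(BJ)/def2-SVP in the gas phase came out 21.3 kcal/mol too low. On the forming bond, the blind forecast of 1.70 Å for N2-C4 at the transition state came out 0.05 Å too short, which counts as a hit. On the breaking bond, the forecast of 1.95 Å for C5-N2 came out 0.42 Å too long. On where the saddle point lies along the path, the blind forecast that the transition state would be late does not hold: the transition state is early.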